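Problem. Take the fragmentation `O=[C:3](/[N:6]=[N:7]\[CH3:2])[NH2:1]>>[CH4:2].O=[C:3]=[NH:1].[N:6]#[N:7]`, in which one molecule gives methane, the isocyanic fragment `N=C=O` and dinitrogen. How high is the barrier, and what is the reaction energy? Unless something else is named, an energy here is an electronic energy at B3LYP-D3/TZVP in the gas phase, and a barrier is counted from the reactant as the data set optimised it on its own. The RGD1 data set reports no path followed from this saddle point at a DFT level; it assigned the saddle point to this reaction with a trained classifier; the energies, at B3LYP-D3/TZVP, are the set's own, and the bond orders and charges are ours, at B3LYP-D3(BJ)/def2-SVP on the set's geometries.

Solution. I read the reactant `O=[C:3](/[N:6]=[N:7]\[CH3:2])[NH2:1]` atom by atom. The carbonyl carbon C3 carries an oxygen, the amino nitrogen N1 with its hydrogen H1, and the azo nitrogen N6. N6 is doubly bonded to N7, and N7 holds the methyl carbon C2. Now the product side: C2 has picked up H1, the two azo nitrogens stand alone with a triple bond between them, and C3 keeps only N1 and the oxygen.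

So the bookkeeping is this. C2-H1 forms. N1-H1 breaks, C3-N6 breaks, C2-N7 breaks. C3-N1 rises to a double bond, and N6-N7 goes from double to triple as drawn. Counting round the reacting atoms, N1, H1, C2, N7, N6 and C3 make a ring of six atoms, so the methyl carbon and the amino hydrogen can meet within one molecule.

That leaves the questions worth asking. What do the four forming and breaking contacts look like at the saddle point? The calculation gives C2-H1 at 1.73 Å and N1-H1 at 1.08 Å and C3-N6 at 1.81 Å and C2-N7 at 2.17 Å at the transition state.

How far has each bond changed there? A note on definitions: charges are IAO charges and bond orders are Wiberg bond orders in the IAO basis, at B3LYP-D3(BJ)/def2-SVP on the data set's geometries. For the two bonds that release dinitrogen, C3-N6 has made 52% of its change in bond order at the transition state, and C2-N7 has made 56% of its change in bond order. For the hydrogen transfer, N1-H1 has made 23% of its change in bond order, and C2-H1 has made 19% of its change in bond order. Comparing the two groups, C2-N7 is further along than C2-H1 at the transition state, and at the transition state, N1-H1 is less advanced than C3-N6.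

What about the two bonds that only change order? The calculation shows an N6-N7 bond order of 2.48 at the transition state and a C3-N1 bond order of 1.43.

Where does the methyl carbon stand in charge while it sits between N7 and H1? The calculation puts -0.56 e on C2 and 0.26 e on H1.

Where does the saddle point sit overall? Over the whole set, the four forming and breaking bonds have made 38% of their change in bond order on average, and this is an early transition state.

Now the energies. How high is the climb? The calculation gives a 41.1 kcal/mol barrier in electronic energy at B3LYP-D3/TZVP in the gas phase (above the reactant as the data set optimised it on its own). What does the fragmentation into three molecules come to? The calculation gives a reaction energy of -48.6 kcal/mol in electronic energy at B3LYP-D3/TZVP in the gas phase (between the molecules of the two sides, each as the data set optimised it on its own). And the way back, for my own reference: the calculation gives a reverse barrier in electronic energy at B3LYP-D3/TZVP in the gas phase (above the separate products, each as the data set optimised it on its own) that comes to 89.7 kcal/mol.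

In short: a barrier of 41.1 kcal/mol in electronic energy at B3LYP-D3/TZVP in the gas phase (above the reactant as the data set optimised it on its own); a reaction energy of -48.6 kcal/mol in electronic energy at B3LYP-D3/TZVP in the gas phase (between the molecules of the two sides, each as the data set optimised it on its own).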